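`COC(=O)C[N-:8]/[N+:5](C)=[N:6]/C.C[CH:1]=[CH2:2]`

How do these two molecules become one ring, and what happens to the bonds on the way there?

Let us start with the bonds that have to be made, N6-C1 and N8-C2, in the reaction as drawn: `COC(=O)C[N-:8]/[N+:5](C)=[N:6]/C.C[CH:1]=[CH2:2]>>COC(=O)C[N:8]1[N:5](C)[N:6](C)[C@H:1](C)[CH2:2]1`. Two bonds form, and as drawn none is lost altogether. N6-N5 drops to a single bond, and C1-C2 drops to a single bond as well. The step drawn here, read from left to right, is a 1,3-dipolar cycloaddition of an azimine to an alkene.

Now read the partners slowly. In `COC(=O)C[N-:8]/[N+:5](C)=[N:6]/C`, N5 is the middle atom of the dipole, and it carries a formal positive charge and a methyl group. N8, at one end, carries the formal negative charge and a methylene bearing the ester group. N6, at the other end, carries a methyl group and the double bond to N5. In `C[CH:1]=[CH2:2]`, C1 bears the methyl group and C2 is the methylene end. So N6 goes to the carbon with the methyl group, and N8 goes to the methylene end. The product `COC(=O)CN1C[C@@H](C)N(C)N1C` is a ring of five atoms, three nitrogens and two carbons, with no formal charges left. The calculated transition state is exo, and its reacting atoms form a ring of five.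

We need two conventions for the walk along the path. Energies are given in electronic energy at B3LYP-D3(BJ)/def2-SVP in the gas phase, unless something else is named, and a barrier is counted from the complex of the two partners. The bond orders are of Wiberg's kind, in the IAO basis and the charges are IAO charges.

Begin the walk with the pairs N6, C1 and N8, C2: at 3% of the stretch of the path in which the bonds change the electronic energy at B3LYP-D3(BJ)/def2-SVP in the gas phase is 5.8 kcal/mol above the complex of the two partners, with N6-C1 at 2.70 Å (bond order 0.05), N8-C2 at 2.66 Å (0.06).

Where does the transition state lie? The transition state lies at 53% of the stretch of the path in which the bonds change. How far have the bonds come there? Judged by how far the bond changes have come, the transition state is early. And how high does it stand? The calculation gives a barrier of 13.5 kcal/mol in electronic energy above the complex of the two partners at B3LYP-D3(BJ)/def2-SVP in the gas phase. A second level of theory gives a barrier of 17.0 kcal/mol in electronic energy above the complex of the two partners at ωB97M-V/def2-TZVP//B3LYP-D3(BJ)/def2-SVP in the gas phase.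

Which of the new bonds, N8-C2 or N6-C1, has come further at that saddle point? At the transition state, N8-C2 and N6-C1 are about equally far along. Do the two change together or one after the other? Along the path N8-C2 and N6-C1 change together. The path has a single stage. At what point of the stretch is each of them half changed? N6-C1 is half changed at 61% of the stretch of the path in which the bonds change, and N8-C2 is half changed at 61% of that stretch.

Now look again at N6-C1 and N8-C2: at 97% of the stretch of the path in which the bonds change the electronic energy at B3LYP-D3(BJ)/def2-SVP in the gas phase is 17.3 kcal/mol below the complex of the two partners, with N6-C1 at 1.60 Å (bond order 0.91), N8-C2 at 1.59 Å (0.92). The point at 97% of that stretch is not the path's end: its energy stands 11.1 kcal/mol above the minimum at the product end of the path. For the whole step the calculation finds a reaction energy of -28.4 kcal/mol in electronic energy between the minima at the two ends of the path at B3LYP-D3(BJ)/def2-SVP in the gas phase.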